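`[H]/N=[CH:8]\[C:5](N)(N)[CH:1]=O`

Two amino groups, a formyl group and an imine group all sit on one carbon, C5, in the step as drawn: `[H]/N=[CH:8]\[C:5](N)(N)[CH:1]=O>>N=[C:8]=[C:5](N)N.O=[CH2:1]`. Sorted by what happens to the bonds, this step stands with steps that start from one molecule, from two public data sets, recomputed alike, in which likewise a carbon-hydrogen bond forms, a carbon-carbon bond breaks, a carbon-hydrogen bond breaks and a carbon-carbon single bond becomes a double bond. Membership goes by the changing bonds and by which of them share an atom, not by what else the molecule bears; the largest member has 10 non-hydrogen atoms. C5 has four bonds to these groups and bears no hydrogen. C1 is the formyl carbon, with a double bond to oxygen and one hydrogen of its own. C8 is the imine carbon: it holds a double bond to a nitrogen that carries a hydrogen, and its one hydrogen on carbon is H8. C1 and C8 share no bond as drawn; each is joined to C5, so H8 has to pass between two carbons that stand on the same atom. The C8-H8 bond breaks and the C1-H8 bond forms, and in the same step the C5-C1 bond breaks. C1, H8, C5 and C8 are the reacting atoms, and at the saddle point they form a ring of four atoms. The C5-C8 bond rises to a double bond, giving `N=[C:8]=[C:5](N)N`, in which C8 bears no hydrogen and stands between two double bonds, one to C5 and one to its nitrogen. C1, now with two hydrogens and its oxygen, is the carbon of formaldehyde, `C=O`. Geometries from B3LYP-D3(BJ)/def2-SVP; on them electronic energies in the gas phase, barriers from the minimum at the reactant end of the path. This step's barrier is 75.1 kcal/mol at B3LYP/def2-SVP and 75.7 kcal/mol at B3LYP-D3(BJ)/def2-SVP: it moves by +0.6 kcal/mol. Its class, 309 steps computed alike, has a median of -0.2 kcal/mol for that change, with eight of ten from -0.6 kcal/mol to +0.3 kcal/mol: this step lies over the upper end of that span. The class's median move is small, -0.2 kcal/mol, so it is the allowance that counts; what carries over to a next step computed alike is the barrier at B3LYP/def2-SVP plus the class's median, with an allowance of 0.5 kcal/mol, as an estimate of the barrier at B3LYP-D3(BJ)/def2-SVP: it held in eight of ten or more of these steps. With nothing added this step's barriers at B3LYP/def2-SVP and at B3LYP-D3(BJ)/def2-SVP lie 0.6 kcal/mol apart; the class's median added gives a sum of 74.9 kcal/mol, 0.8 kcal/mol away: outside the allowance; for this one step adding the median widens the miss. This step belongs to the 309 steps counted.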